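`[CuH:4]<-1(<-[CH2:5]=[CH:1]1[C@](/C=C/c1cc2[nH]c(oc2cc1)=O)(C)CCC=C(C)C)<-[C:3]1N(C(=C(N1C)C)C)C`

The organic partner is a terminal alkene with C1 and C5 as its carbons, and it sits side-on on copper Cu4, next to the hydride H4 and the carbene carbon C3. `[CuH:4]<-1(<-[CH2:5]=[CH:1]1[C@](/C=C/c1cc2[nH]c(oc2cc1)=O)(C)CCC=C(C)C)<-[C:3]1N(C(=C(N1C)C)C)C>>[Cu:4](<-[C:3]1N(C)C(=C(C)N1C)C)[C@H:1]([C@](/C=C/c1ccc2oc(=O)[nH]c2c1)(C)CCC=C(C)C)[CH3:5]`. C5 is the bare methylene end. C1 carries one hydrogen and a quaternary carbon, and that carbon bears a methyl group, a chain ending in a dimethylvinyl group, and an ethenyl link out to a benzoxazolone ring. An arrow in the drawing shows a ligand atom that lends electrons to the metal, and neighbouring carbons with arrows are held side-on as one unit. Read that way, the metal holds hydride, alkene and carbene. In the starting complex Cu4 carries a tetramethyl imidazolylidene carbene. C3 is the carbon between the ring nitrogens.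

The step is an insertion of an alkene into a copper-hydrogen bond that leaves copper on the inner carbon. As the drawing has it, C5-H4 forms, and Cu4-H4 and Cu4-C5 break. In the end form, C5 has become a methyl group carrying the former H4, and C1 is a stereocentre bonded to Cu4, a hydrogen, that methyl and the quaternary carbon. The carbene stays on copper.

Could copper end up on the methylene carbon instead? The direction of addition was set by the drawing and not found by the calculation, and the direction with Cu4 on C5 is not told here. Does anything else on this substrate compete for the hydride, say the trisubstituted alkene at the end of the chain, the ethenyl link, or the carbonyl of the benzoxazolone? Whether the hydride would take another group of the molecule first was not examined. Which spin state goes with the copper centre? The complex was taken as a singlet throughout.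

OrbMol v2 (a neural network potential) yielded the energies and coordinates; OrbMol v2 approximates ωB97M-V/def2-TZVPD; a small network trained at this level on like steps corrected both geometries and energies.

Now the geometry, with H4 first. Cu4-H4 moves from 1.57 Å at the start to 1.61 Å at the saddle. C5-H4 is 1.54 Å in the transition state and 1.09 Å at the end. Then the carbon that receives it. At the saddle point Cu4-C5 measures 2.03 Å; it is 2.01 Å at the start and 3.01 Å at the end. Then the old alkene bond. C1-C5 goes from 1.39 Å through 1.45 Å in the transition structure to 1.53 Å. Two last lengths cover the carbene and the new metal-carbon bond. Cu4-C3 is 1.91 Å in the transition structure and 1.93 Å at the end. At the end Cu4-C1 measures 1.96 Å.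

Now the energies.

Numbers mean gas-phase electronic energy, measured from the starting form.

Reaching the saddle point costs a barrier that comes to 15.4 kcal/mol.

One starting conformer lies behind the barrier.

The end lies 17.6 kcal/mol below the start. The profile also holds a return barrier of 33.0 kcal/mol. One caveat to carry along: the electronic energies contain no zero-point energy, while a hydrogen moves in this step.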